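`CCC[C:10](=[C:2]=[O:3])[C:1](C)=[O:5].C1C[C:4](=[O:6])C1`

C10 of `CCC[C:10](=[C:2]=[O:3])[C:1](C)=[O:5]` bears a propyl chain and an acetyl group, whose carbonyl carbon C1 carries a methyl group and the oxygen O5; C10 is doubly bonded to C2, and C2 is doubly bonded to O3. The partner `[O:6]=[C:4]1CCC1` is cyclobutanone, a ketone in a four-membered ring. Its carbonyl carbon C4 carries O6 and has a methylene group on each side. The reaction as drawn is `CCC[C:10](=[C:2]=[O:3])[C:1](C)=[O:5].C1C[C:4](=[O:6])C1>>CCC[C:10]1=[C:1](C)[O:5][C:4]2(CCC2)[O:6][C:2]1=[O:3]`. As drawn, from left to right, this step is a [4+2] cycloaddition of an alpha-oxoketene with a carbonyl compound to a 1,3-dioxin-4-one. The product `CCC[C:10]1=[C:1](C)[O:5][C:4]2(CCC2)[O:6][C:2]1=[O:3]` has a six-membered ring and a four-membered ring that share one carbon atom. Two bonds are new on the product side: O5-C4 and C2-O6. No connection between atoms is lost. C4-O6 drops to a single bond, and O5-C1 drops to a single bond as well. C10-C2 drops to a single bond, while C1-C10 rises to a double bond. In the product, C4 is bonded to O5, O6 and the two methylene carbons of the four-membered ring. C1 carries the methyl group and C10 the propyl chain, and C2 carries O3 as a carbonyl oxygen. All energies are electronic energies in the gas phase; reaction energies are differences between the separate, relaxed molecules of the two sides; both levels are run on one set of geometries, from B3LYP-D3(BJ)/def2-SVP. This step's reaction energy is -30.6 kcal/mol at B3LYP-D3(BJ)/def2-SVP and -22.0 kcal/mol at B3LYP-D3(BJ)/def2-TZVP; that is a shift of +8.6 kcal/mol. For this class (473 counted steps), the median shift is +7.6 kcal/mol and eight of ten fall between +6.4 kcal/mol and +9.2 kcal/mol; among those counted, this step lies inside that span. As to a further step of the class, the estimate of the reaction energy at B3LYP-D3(BJ)/def2-TZVP is the value at B3LYP-D3(BJ)/def2-SVP plus 7.6 kcal/mol, with a margin of 1.6 kcal/mol (how far that span reaches from its median); the margin is on the shift between the two levels alone, not on how accurate either level is. This step by the rule: -30.6 kcal/mol plus 7.6 kcal/mol comes to -23.0 kcal/mol; the value computed at B3LYP-D3(BJ)/def2-TZVP is -22.0 kcal/mol; the difference, 1.0 kcal/mol, is inside the margin. On the same geometries the more reliable ωB97M-V/def2-TZVP gives this step a reaction energy of -30.0 kcal/mol.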